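What can be read off the drawing before any energy is asked for? The reactant is `CO[C:8]([O:1][C@@H:7](OC(C)C)[CH:4]=[CH2:2])=[CH2:3]`. C8 bears a methoxy group, the oxygen O1 and the terminal methylene C3. O1 links C8 to C7, and C7 in turn bears an isopropoxy group and the vinyl unit made of C4 and C2. The product is `CO[C:8](=[O:1])[CH2:3][CH2:2]/[CH:4]=[CH:7]/OC(C)C`. Reading the two drawings against each other, C3-C2 forms and O1-C7 breaks. C8-O1 rises to a double bond, the carbonyl of a methyl ester, and C7-C4 rises to a double bond that carries the isopropoxy group. C3-C8 drops to a single bond, and C4-C2 drops to a single bond. At the saddle point the reacting atoms form a ring of six atoms, and its shape is a boat. The saddle point and the minima on both sides were optimised at B3LYP-D3(BJ)/def2-SVP in the gas phase; every other level is a single point on those geometries.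

What has to be fixed before a barrier can be quoted at all? The convention: barriers are counted from the reactant at its lowest located minimum; unless something else is named they are given in electronic energy, in the gas phase, at B3LYP-D3(BJ)/def2-SVP.

How high is the barrier at the geometry's own level, and what do the other levels make of the same step? In the calculation, the barrier in electronic energy above the reactant at its lowest located minimum in the gas phase, always with the saddle point and the minima on both sides as optimised at B3LYP-D3(BJ)/def2-SVP, comes to 14.3 kcal/mol at B3LYP-D3(BJ)/def2-SVP, 15.9 kcal/mol at B3LYP/6-31G(d), 16.6 kcal/mol at B3LYP/def2-SVP, 13.4 kcal/mol at B3LYP-D3(BJ)/def2-TZVP, 16.9 kcal/mol at PBE0-D3(BJ)/def2-TZVP and 21.2 kcal/mol at ωB97X-D/def2-SVP.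

What does the step give back, level by level? At the geometry's own level the calculation finds a -35.9 kcal/mol reaction energy in electronic energy between the separate, relaxed molecules of the two sides at B3LYP-D3(BJ)/def2-SVP in the gas phase. The next level yields a -37.7 kcal/mol reaction energy in electronic energy between the separate, relaxed molecules of the two sides at B3LYP/6-31G(d)//B3LYP-D3(BJ)/def2-SVP in the gas phase, and after it comes a -36.6 kcal/mol reaction energy in electronic energy between the separate, relaxed molecules of the two sides at B3LYP/def2-SVP//B3LYP-D3(BJ)/def2-SVP in the gas phase. Then there is a -35.5 kcal/mol reaction energy in electronic energy between the separate, relaxed molecules of the two sides at B3LYP-D3(BJ)/def2-TZVP//B3LYP-D3(BJ)/def2-SVP in the gas phase. The two remaining levels give a -37.3 kcal/mol reaction energy in electronic energy between the separate, relaxed molecules of the two sides at PBE0-D3(BJ)/def2-TZVP//B3LYP-D3(BJ)/def2-SVP in the gas phase and a -37.4 kcal/mol reaction energy in electronic energy between the separate, relaxed molecules of the two sides at ωB97X-D/def2-SVP//B3LYP-D3(BJ)/def2-SVP in the gas phase.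

How far does each barrier stand from that of the geometry's own level? Taken in the same order, going from B3LYP-D3(BJ)/def2-SVP to B3LYP/6-31G(d)//B3LYP-D3(BJ)/def2-SVP, in electronic energy in the gas phase, raises the barrier, counted from the reactant at its lowest located minimum, by 1.6 kcal/mol. Likewise, going from B3LYP-D3(BJ)/def2-SVP to B3LYP/def2-SVP//B3LYP-D3(BJ)/def2-SVP, in electronic energy in the gas phase, raises the barrier, counted from the reactant at its lowest located minimum, by 2.2 kcal/mol. With the triple-zeta basis, going from B3LYP-D3(BJ)/def2-SVP to B3LYP-D3(BJ)/def2-TZVP//B3LYP-D3(BJ)/def2-SVP, in electronic energy in the gas phase, moves the barrier, counted from the reactant at its lowest located minimum, by 1.0 kcal/mol, which counts as about the same. Next, going from B3LYP-D3(BJ)/def2-SVP to PBE0-D3(BJ)/def2-TZVP//B3LYP-D3(BJ)/def2-SVP, in electronic energy in the gas phase, raises the barrier, counted from the reactant at its lowest located minimum, by 2.6 kcal/mol. Finally, going from B3LYP-D3(BJ)/def2-SVP to ωB97X-D/def2-SVP//B3LYP-D3(BJ)/def2-SVP, in electronic energy in the gas phase, raises the barrier, counted from the reactant at its lowest located minimum, by 6.8 kcal/mol.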